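Put yourself in the forecaster's seat, with nothing in front of you but the two structures. The forecaster thought at once that nothing in the reactant should make this rearrangement easy. Let us see what it was looking at. The reactant is `C#C[C@@H](O)CC#N`, and with labels it reads `O[C@H:6]([C:7]#[CH:8])[CH2:4][C:2]#[N:1]`. C6 is the carbon that bears the hydroxyl group. On one side it holds the alkyne, C7 and the terminal C8. On the other side it holds the methylene carbon C4, which carries the cyano group, C2 and N1. The product is `O[C@@H:6]1[CH:8]=[C:7]1[N:1]=[C:2]=[CH2:4]`.

What has to happen? Two bonds form and one bond breaks. C6-C4 breaks. C6-C8 forms, so C6, C7 and C8 close a ring of three atoms. N1-C7 forms, and this hangs the chain of N1, C2 and C4 on the ring through its nitrogen. The reacting atoms make up a ring of six at the transition state.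

Now the forecaster's reasoning. It reasoned that the linear alkyne would have to bend hard to let C7 and C8 take new partners. It reasoned that the linear cyano group would likewise have to bend to bring N1 onto C7. The forecaster thought that C4 would lose its bond to C6 with only slight help from the neighbouring C2. The forecaster judged that the lone pairs of the hydroxyl group could assist C6 only a little. It expected the small unsaturated ring and the cumulated chain to be costly to build in one step. The forecaster concluded that the product should lie high above the reactant, and that the transition state should therefore look like the product. On the lengths, it expected C6-C4 to be stretched past a normal single bond, and it expected N1-C7 to be already short. The barrier, it guessed, should be very large.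

What does the saddle point look like? The calculation gives 2.27 Å for C6-C8 and 1.69 Å for N1-C7 and 2.38 Å for C6-C4 at the transition state. For scale, the calculation gives C6-C4 measuring 1.55 Å at the reactant end of the path. At the other end it gives N1-C7 measuring 1.36 Å at the product end of the path and C6-C8 measuring 1.49 Å. The saddle point has a single imaginary frequency of 532i cm-1, and of the stretching of the three forming and breaking bonds in the imaginary mode, C6-C4 makes up 42%.

How far has each bond come? A convention is needed here: by bond order is meant the Wiberg bond order in the IAO basis, by charge the IAO charge, at B3LYP-D3(BJ)/def2-SVP. The calculation then finds that C6-C4 stands at 69% of its change in bond order at the transition state, and that N1-C7 stands at 55% of its change in bond order. For the ring closure, C6-C8 stands at 35% of its change in bond order. Averaged, the three forming and breaking bonds have made 53% of their change in bond order on average. As for the sequence, along the path C6-C8 lags behind C6-C4, and along the path the bonds change in one stage.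

Does charge gather on the departing carbon? The calculation gives C4 with a charge of -0.28 e at the reactant end of the path. At the saddle point it gives C4 with a charge of -0.41 e at the transition state.

Now you need energies, and another convention: unless something else is named, an energy here is an electronic energy at ωB97M-V/def2-TZVP on geometries from B3LYP-D3(BJ)/def2-SVP in the gas phase, and a barrier is counted from the minimum at the reactant end of the path. The calculation gives a barrier of 92.8 kcal/mol in electronic energy above the minimum at the reactant end of the path at ωB97M-V/def2-TZVP//B3LYP-D3(BJ)/def2-SVP in the gas phase. For the step as a whole it gives a reaction energy of 40.9 kcal/mol in electronic energy between the minima at the two ends of the path at ωB97M-V/def2-TZVP//B3LYP-D3(BJ)/def2-SVP in the gas phase.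

Now take the guesses one at a time. On the height of the climb: the blind forecast of 78.0 kcal/mol for the barrier in electronic energy above the minimum at the reactant end of the path at ωB97M-V/def2-TZVP//B3LYP-D3(BJ)/def2-SVP in the gas phase came out 14.8 kcal/mol too low. On the look of the saddle point: the blind forecast that the transition state would be late does not hold: the saddle point is central. On the new bond to nitrogen: the blind forecast of 1.85 Å for N1-C7 at the transition state came out 0.16 Å too long. On the bond that is given up: the forecast of 2.15 Å for C6-C4 came out 0.23 Å too short.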